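A: Start with what the forecaster had: the structures, the bonds that change, the level, the medium and the question. It saw no number from the calculation. The step as drawn is `Clc1cnc[c:9]([N:3]=[N+:6]=[N-:8])[n:2]1>>Clc1cnc[c:9]2[n:3][n:6][n:8][n:2]12`.

B: What can be read off that drawing?

A: C9 belongs to a pyrazine ring and is bonded to N2. A chlorine sits on the other carbon bonded to N2. The azide chain on C9 runs through N3 and N6 to N8. N2-N8 forms. In the product a five-membered ring is fused to the six-membered one. The step drawn here, read from left to right, is an azide-tetrazole ring closure.

B: How did the forecaster get from there to a barrier?

A: The forecaster reasoned that N2 would attack N8 with its lone pair and that the azide chain would bend. It expected N2 to be only a modest nucleophile because the second ring nitrogen would withdraw density. The chlorine should withdraw further by induction and should push the barrier up. The forecaster thought the electron-poor ring would also lower the azide's acceptor orbital, and that the new ring would stabilise the product. The forecaster judged that those opposing effects would fix one figure for the barrier.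

B: And the geometry at the top?

A: The forecaster pictured N2-N8 as longer than the final ring bond and inside the contact distance of the reactant. It expected the azide to have bent appreciably and the bond orders to have partly shifted. The forecaster concluded that the transition state would be central.

B: Now the calculation. What does the path look like?

A: The path has a single stage. The transition state has a single imaginary frequency of 321i cm-1.

B: How high is it?

A: Unless the sentence names something else, read every energy as enthalpy at ωB97M-V/def2-TZVP on geometries from B3LYP-D3(BJ)/def2-SVP in the gas phase and every barrier as measured from the minimum at the reactant end of the path. The climb comes out as a barrier of 21.8 kcal/mol in enthalpy above the minimum at the reactant end of the path at ωB97M-V/def2-TZVP//B3LYP-D3(BJ)/def2-SVP in the gas phase. The blind forecast of 22.5 kcal/mol for the barrier in enthalpy above the minimum at the reactant end of the path at ωB97M-V/def2-TZVP//B3LYP-D3(BJ)/def2-SVP in the gas phase lies 0.7 kcal/mol over the calculated value and counts as a hit.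

B: And the two ends of the path?

A: The closure carries a reaction energy that comes to 2.8 kcal/mol in enthalpy between the minima at the two ends of the path at ωB97M-V/def2-TZVP//B3LYP-D3(BJ)/def2-SVP in the gas phase.

B: Which distances does the new ring bond have?

A: The optimised product has an N2-N8 distance of 1.35 Å at the product end of the path. The saddle point shows an N2-N8 distance of 1.90 Å at the transition state. The forecast of 2.05 Å for N2-N8 is 0.15 Å longer than the calculated value and counts as a hit.

B: What about the bonding at that point?

A: By bond order is meant the Wiberg bond order in the IAO basis, by charge the IAO charge, at B3LYP-D3(BJ)/def2-SVP. The saddle point carries a bond order of 0.51 for N2-N8 at the transition state, a bond order of 1.23 for C9-N3 and a bond order of 2.05 for N6-N8. N2-N8 has covered 41% of the way to its product bond order. The blind forecast that the transition state would be central holds: this is a central transition state.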